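`CC[C:4]#[N+:6][CH2-:8].C1CO[CH:3]=[CH:2]C1>>CC[C:4]1=[N:6][CH2:8][C@@H:3]2OCCC[C@H:2]12`

`[CH:4]#[N+:6][CH2-:8].C1CO[CH:3]=[CH:2]C1>>C1CO[C@H:3]2[CH2:8][N:6]=[CH:4][C@H:2]2C1`

Read from left to right, both reactions drawn here are of one class: each is a 1,3-dipolar cycloaddition of a nitrile ylide to an alkene.

The single change between the two structures lies at C4 of the nitrile ylide: the ethyl member carries an ethyl group there, and the hydrogen member carries a hydrogen atom. The rest of the two drawings is identical. In each ylide, C4 is triple-bonded to N6, which bears a formal positive charge, and N6 is singly bonded to C8, a methylene end with a formal negative charge. Both members share one alkene partner, a six-membered ring of five carbons and one oxygen. Its double bond lies between C2 and C3, and C3 is bonded to the ring oxygen. In both members two bonds form, C4-C2 and C8-C3, and none breaks as drawn. C2-C3 drops to a single bond, and C4-N6 to a double bond. The varied group therefore stands directly on a reacting atom, C4, which gains a bond to C2. Each product is a fused bicycle: a five-membered ring containing one nitrogen and a carbon-nitrogen double bond shares an edge with the six-membered oxygen ring. The shared edge is C2-C3, and C4 keeps the ethyl group in the ethyl member and the hydrogen atom in the hydrogen member.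

A gap is called only where it is larger than 1.0 kcal/mol; electronic energy and the gas phase apply to every barrier here; either member's barrier starts from the separated molecules; the geometries come from B3LYP-D3(BJ)/def2-SVP for both levels. The ethyl member comes to a barrier of 8.7 kcal/mol at B3LYP-D3(BJ)/def2-SVP, the hydrogen member to one of 11.3 kcal/mol, a gap of 2.6 kcal/mol with the ethyl member as the lower. At B3LYP-D3(BJ)/def2-TZVP, the ethyl member has a barrier of 10.9 kcal/mol and the hydrogen member one of 13.2 kcal/mol; between the two lies a gap of 2.3 kcal/mol, the ethyl member being the lower. The barriers move by +2.2 kcal/mol for the ethyl member and by +1.9 kcal/mol for the hydrogen member between B3LYP-D3(BJ)/def2-SVP and B3LYP-D3(BJ)/def2-TZVP; the gap between the two, counted as the hydrogen member's barrier less the ethyl member's, changes from +2.6 kcal/mol to +2.3 kcal/mol, by 0.3 kcal/mol. For the 128 pairs counted in this class, which 130 reactions make up, a barrier's move has a median size of 2.0 kcal/mol, a gap's move one of 0.2 kcal/mol, and eight of ten gaps move by no more than 0.5 kcal/mol; 94 of the pairs have a gap that is called at B3LYP-D3(BJ)/def2-SVP: at B3LYP-D3(BJ)/def2-TZVP the order is kept in 92 of these, turned round in none and too close to call in 2; the class's count takes in this pair too. If a further pair of this class is in question, what the gap is at B3LYP-D3(BJ)/def2-SVP serves as the estimate at B3LYP-D3(BJ)/def2-TZVP, and eight of ten stay within 0.5 kcal/mol of that; a barrier by itself moves by 2.0 kcal/mol in the median, at least twice as far as a gap (0.2 kcal/mol); these numbers are on the change of level alone, not on how true either level is. For this pair the gap's move is 0.3 kcal/mol: within the 0.5 kcal/mol that covers eight cases of ten; the pair's order holds: the ethyl member has the lower barrier at B3LYP-D3(BJ)/def2-SVP and at B3LYP-D3(BJ)/def2-TZVP.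

How often such an estimate holds was counted on some computed cases of the class; for further cases it may hold less often.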